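Start with the flanking groups in `n1c2[c:3](c(c([nH]2)C)[Cl:2])[c:8](-[c:1]2[c:5](Cl)cc(Cl)c([cH:4]2)OC)[n:7]c1C`, case A. Next to the axis of case A, C3 belongs to a fused ring, N7 is bare, C5 bears a chlorine and C4 bears a hydrogen. The ring holding C8 is a pyrimidine, fused to a pyrrole whose carbon beside C3 carries the chlorine Cl2. The ring holding C1 is a benzene that also carries a methoxy group and a further chlorine opposite C1.

Turn next to `[c:9]12c([C@H]3[C@H](COc4c3c3oc(cc(C)c3cc4)=O)C(C)(C)[O:12]2)c([n:14][n:13]1-[c:10]1[c:16](Cl)cc(Cl)c[cH:11]1)C`, case B. Around N13-C10 of case B, C16 bears a chlorine, C11 bears a hydrogen, C9 belongs to a fused ring and N14 is bare. The ring holding N13 is a pyrazole, and O12 links C9 to a carbon with a pair of methyl groups inside a fused pyran ring. The ring holding C10 is a benzene with a further chlorine opposite C10.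

Both drawings, then, set a chlorinated benzene against a nitrogen-bearing ring of a fused system. They part at the axis itself: case A joins carbon to carbon, and case B joins nitrogen to carbon. C3 has Cl2 one atom further out, whereas C9 holds O12 directly. Each shows a turn around the bond between two aromatic rings, by way of the flat form. On the way over the top, the edges of one ring must pass the edges of the other. Both energies and geometries are those of a neural network potential, OrbMol v2.

At the saddle point C3 of case A faces C4 and N7 faces C5. On the edge where C3 of case A faces C4, the closest contact at the transition state is Cl2···H4 at 2.24 Å. The twist about C8-C1 of case A reads 2° in the transition state, against about 65° at the start and about 70° at the end. Gas-phase electronic energy is meant, measured from the starting minimum. The path crosses a saddle point 13.9 kcal/mol above the start for case A. Each barrier comes from one starting conformer only. The end minus the start of case A is 0.0 kcal/mol, too little to call one the lower.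

In the flat form of case B C9 lines up with C11, and N14 with C16. Where C9 of case B passes C11, O12···H11 closes to 2.03 Å in the transition state. The angle between the two ring planes of case B goes from about 60° at the start to 0° in the transition structure and to about 55° at the end. The turn costs an 8.6 kcal/mol barrier for case B. The potential was built to copy ωB97M-V with def2-TZVPD. The end minus the start of case B is 0.0 kcal/mol, too little to call one the lower. Each molecule has a single computed transition state here, and others may exist. The two energies can now be set side by side. From case B to case A the barrier goes up by 5.3 kcal/mol. Away from the axis, case A keeps a pyrrole nitrogen bearing hydrogen, and case B extends through a lactone ring and a further oxygen-containing ring. These are different molecules, so a gap in barrier need not come from the axis alone.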